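What kind of step takes these two molecules to one: `C1CCC[C:3](=[O+:6][O-:4])CC1.[OH2:5]>>C1CCC[C:3]([O:6][OH:4])([OH:5])CC1`?

The step drawn here, read from left to right, is a gas-phase addition of the O-H bond of a single water or alcohol molecule across a carbonyl oxide.

Begin at the reactant end, with the two partners as drawn. The carbonyl oxide `C1CCC[C:3](=[O+:6][O-:4])CC1` has a ring of seven carbon atoms. C3 is the ring carbon that carries the oxygen chain: it is double-bonded to O6, which bears a formal positive charge, and O6 is joined to O4, which bears a formal negative charge. The other partner is water, `[OH2:5]`, with O5 bonded to H5.

On the product side stands `C1CCC[C:3]([O:6][OH:4])([OH:5])CC1`. There C3 carries O5 as a hydroxyl group and also O6, and O6 is joined to O4, which now holds the former H5. The formal charges on O6 and O4 are gone on this side. Reading the two sides against each other, two bonds form, C3-O5 and O4-H5, and one breaks, O5-H5. C3-O6 drops to a single bond.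

The drawing leaves open how high the path climbs and how the bonds move relative to each other. To follow that, we need two conventions. The level is B3LYP-D3(BJ)/def2-SVP in the gas phase and the energies are given in electronic energy, unless something else is named; a barrier is counted from the complex of the two partners. Bond orders are Wiberg bond orders in the IAO basis and charges are IAO charges.

The atoms to look at along the path are C3, O5, O4 and H5. 1% into the stretch of the path in which the bonds change, the electronic energy at B3LYP-D3(BJ)/def2-SVP in the gas phase stands at 4.1 kcal/mol above the complex of the two partners; C3-O5 is 2.34 Å long (bond order 0.10), O4-H5 is 1.74 Å long (0.14), O5-H5 is 1.00 Å long (0.75).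

Where on the path does the transition state lie? The transition state lies at 35% of the stretch of the path in which the bonds change.

Now the height of that saddle point. The calculation finds a barrier in electronic energy above the complex of the two partners at B3LYP-D3(BJ)/def2-SVP in the gas phase that comes to 7.7 kcal/mol. Next to it stands a barrier in electronic energy above the complex of the two partners at ωB97M-V/def2-TZVP//B3LYP-D3(BJ)/def2-SVP in the gas phase that comes to 8.8 kcal/mol.

How far have the forming and breaking bonds come there? The three forming and breaking bonds have made 29% of their change in bond order at the transition state, on average: by that measure (under 40% early, over 60% late) it is early; where it lies on the way, in per cent of the stretch, is another measure.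

What about the two bonds to H5, O4-H5 and O5-H5: do they change together or one after the other? Along the path O4-H5 and O5-H5 change together. At the transition state, O4-H5 and O5-H5 are about equally far along.

And where along the stretch is each bond half changed? C3-O5 is half changed at 44% of the stretch of the path in which the bonds change, O4-H5 is half changed at 43% of that stretch, and O5-H5 is half changed at 44% of that stretch. The path has a single stage.

Look again at C3-O5, O4-H5 and O5-H5. 95% into the stretch of the path in which the bonds change, the electronic energy at B3LYP-D3(BJ)/def2-SVP in the gas phase stands at 25.8 kcal/mol below the complex of the two partners; C3-O5 is 1.47 Å long (bond order 0.92), O4-H5 is 0.98 Å long (0.79), O5-H5 is 1.80 Å long (0.08). The point at 95% of that stretch is not the path's end: its energy stands 4.9 kcal/mol above the minimum at the product end of the path. The computed path has a reaction energy in electronic energy between the minima at the two ends of the path at B3LYP-D3(BJ)/def2-SVP in the gas phase that comes to -30.7 kcal/mol.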